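The bonds to make and break stand in the reaction on the board, `[H]/N=[C:2](\[C:8](C)=[C:3]=[C:9]=C)[NH2:4]>>C=[CH:9][C:3]#[C:8]C.N=[C:2]=[NH:4]`. C9-H4 forms, N4-H4 breaks and C2-C8 breaks. We see H4 leave N4 and arrive on C9, the carbon next to the methylene end of the cumulated chain. Of the bonds that survive, C2-N4 rises to a double bond, C3-C9 drops to a single bond, and C8-C3 ends as a triple bond. One molecule thus splits into two: an enyne that keeps the methyl group on C8, and a carbodiimide in which C2 keeps both nitrogens. At the saddle point the reacting atoms H4, N4, C2, C8, C3 and C9 form a ring of six atoms.

The saddle point and the minima on both sides are optimised at B3LYP-D3(BJ)/def2-SVP in the gas phase, and every other level is a single point on those geometries. What is open? How high does the saddle point stand over the reactant end of the path? And how far does that number differ from level to level?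

Before we write anything down, we agree that energies are given in electronic energy at B3LYP-D3(BJ)/def2-SVP in the gas phase, unless something else is named, and a barrier is counted from the minimum at the reactant end of the path. At the top of our column, the calculation gives a barrier of 58.9 kcal/mol in electronic energy above the minimum at the reactant end of the path at B3LYP-D3(BJ)/def2-SVP in the gas phase. Beneath it we write a barrier of 59.6 kcal/mol in electronic energy above the minimum at the reactant end of the path at B3LYP/def2-SVP//B3LYP-D3(BJ)/def2-SVP in the gas phase. The next line holds a barrier of 63.0 kcal/mol in electronic energy above the minimum at the reactant end of the path at M06-2X/def2-TZVP//B3LYP-D3(BJ)/def2-SVP in the gas phase. The last line of the column carries a barrier of 64.1 kcal/mol in electronic energy above the minimum at the reactant end of the path at ωB97M-V/def2-TZVP//B3LYP-D3(BJ)/def2-SVP in the gas phase.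

Now the reaction energies, in the same order. We open this second column with a reaction energy in electronic energy between the minima at the two ends of the path at B3LYP-D3(BJ)/def2-SVP in the gas phase that comes to 15.1 kcal/mol. Beneath it stands a reaction energy in electronic energy between the minima at the two ends of the path at B3LYP/def2-SVP//B3LYP-D3(BJ)/def2-SVP in the gas phase that comes to 13.0 kcal/mol. The next line holds a reaction energy in electronic energy between the minima at the two ends of the path at M06-2X/def2-TZVP//B3LYP-D3(BJ)/def2-SVP in the gas phase that comes to 11.8 kcal/mol. The column closes with a reaction energy in electronic energy between the minima at the two ends of the path at ωB97M-V/def2-TZVP//B3LYP-D3(BJ)/def2-SVP in the gas phase that comes to 11.9 kcal/mol.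

Back to the barrier, and to the differences between the lines of our first column. On the line beneath the top one, set against B3LYP-D3(BJ)/def2-SVP, B3LYP/def2-SVP//B3LYP-D3(BJ)/def2-SVP moves the barrier, counted from the minimum at the reactant end of the path, by 0.7 kcal/mol, which counts as about the same, both in electronic energy in the gas phase. On the next line, set against B3LYP-D3(BJ)/def2-SVP, M06-2X/def2-TZVP//B3LYP-D3(BJ)/def2-SVP raises the barrier, counted from the minimum at the reactant end of the path, by 4.1 kcal/mol, both in electronic energy in the gas phase. And on the bottom line, set against B3LYP-D3(BJ)/def2-SVP, ωB97M-V/def2-TZVP//B3LYP-D3(BJ)/def2-SVP raises the barrier, counted from the minimum at the reactant end of the path, by 5.2 kcal/mol, both in electronic energy in the gas phase.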